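Let us start with what stands on the board: `C[C:8](=[O:2])[C:1](C(F)(F)F)=[C:6]=[O:7].C[C:5]#[CH:10]>>C[c:8]1[o:2][cH:10][c:5](C)[c:6](=[O:7])[c:1]1C(F)(F)F`. In the left partner, C8 carries a methyl group and a double bond to O2. Its neighbour C1 carries the trifluoromethyl group, so that group sits next to C8 on one side and next to C6 on the other. C6 is the ketene carbon, with its double bond to O7. In the alkyne, C5 carries the methyl group and C10 carries the hydrogen. We draw two new bonds, O2-C10 and C6-C5. On the same drawing, O2-C8 drops to a single bond, C1-C6 drops to a single bond, C8-C1 rises to a double bond, and C10-C5 goes from a triple to a double bond. The product `Cc1occ(C)c(=O)c1C(F)(F)F` has a six-membered ring.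

The step drawn here, read from left to right, is a [4+2] cycloaddition of an alpha-oxoketene with an alkyne to a 4H-pyran-4-one.

What would one expect from these structures alone? The forecaster reasoned that an alkyne should be a sluggish partner here. It thought that the single methyl group would give only mild help. The forecaster argued that the trifluoromethyl group would lower the empty orbital of the ketene partner. It also judged that the reactive ketene carbon would offset part of the alkyne's sluggishness. For the energy of the whole step, the forecaster reasoned that two new sigma bonds would replace two weak pi components. It expected the ring to gain conjugation as well. The forecaster concluded that the step would run strongly downhill.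

Now we turn to the height of the saddle point. Energies are given in electronic energy at ωB97M-V/def2-TZVP//B3LYP-D3(BJ)/def2-SVP in the gas phase, unless something else is named, and a barrier is counted from the separated molecules. The calculation finds a barrier in electronic energy above the separated molecules at ωB97M-V/def2-TZVP//B3LYP-D3(BJ)/def2-SVP in the gas phase that comes to 23.8 kcal/mol. The blind forecast of 27.0 kcal/mol for the barrier in electronic energy above the separated molecules at ωB97M-V/def2-TZVP//B3LYP-D3(BJ)/def2-SVP in the gas phase was 3.2 kcal/mol too high.

From where do we count? The two partners can meet in a complex first, and from that minimum we have a barrier in electronic energy above the complex of the two partners at ωB97M-V/def2-TZVP//B3LYP-D3(BJ)/def2-SVP in the gas phase that comes to 28.2 kcal/mol. And at the level of the geometries themselves? Counted from the complex of the two partners the barrier in electronic energy at B3LYP-D3(BJ)/def2-SVP in the gas phase is 5.9 kcal/mol higher than counted from the separated molecules. Keep basis-set superposition in mind: with a double-zeta basis, partners that sit close use each other's basis functions, so the complex and the saddle point both come out a few kcal/mol too low relative to the separated molecules.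

Now we keep the geometries and change only the method for the energy. The barrier in electronic energy above the separated molecules in the gas phase, always with the saddle point and the minima on both sides as optimised at B3LYP-D3(BJ)/def2-SVP, comes to 16.4 kcal/mol at B3LYP-D3(BJ)/def2-SVP, 20.2 kcal/mol at M06-2X/6-31G(d), 23.9 kcal/mol at ωB97X-D/6-311+G(d,p), 21.7 kcal/mol at ωB97X-D/def2-SVP and 23.8 kcal/mol at ωB97M-V/def2-TZVP. We write the shifts beside that list. Set against B3LYP-D3(BJ)/def2-SVP, M06-2X/6-31G(d)//B3LYP-D3(BJ)/def2-SVP raises the barrier, counted from the separated molecules, by 3.8 kcal/mol, both in electronic energy in the gas phase. Set against B3LYP-D3(BJ)/def2-SVP, ωB97X-D/def2-SVP//B3LYP-D3(BJ)/def2-SVP raises the barrier, counted from the separated molecules, by 5.3 kcal/mol, both in electronic energy in the gas phase. Set against B3LYP-D3(BJ)/def2-SVP, ωB97X-D/6-311+G(d,p)//B3LYP-D3(BJ)/def2-SVP raises the barrier, counted from the separated molecules, by 7.5 kcal/mol, both in electronic energy in the gas phase.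

Where does the step lead? We write down a reaction energy in electronic energy between the minima at the two ends of the path at ωB97M-V/def2-TZVP//B3LYP-D3(BJ)/def2-SVP in the gas phase that comes to -50.8 kcal/mol. The board also holds a reaction energy in electronic energy between the minima at the two ends of the path at B3LYP-D3(BJ)/def2-SVP in the gas phase that comes to -55.9 kcal/mol. We add a reaction energy in electronic energy between the separate, relaxed molecules of the two sides at ωB97M-V/def2-TZVP//B3LYP-D3(BJ)/def2-SVP in the gas phase that comes to -55.1 kcal/mol. The blind forecast of -55.0 kcal/mol for the reaction energy in electronic energy between the separate, relaxed molecules of the two sides at ωB97M-V/def2-TZVP//B3LYP-D3(BJ)/def2-SVP in the gas phase was 0.1 kcal/mol too high, which counts as a hit.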